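`[CoH:1]<-1(<-[C-]#[O+])(<-[P:5](C)(C)C)(<-[C-:2]#[O+])<-[CH2:6]=[CH:4]1CSc1c(-c2ccccc2)c(c2c(cc(OC)cc2)o1)=O`

Start with the organic partner, a chromenone whose fused benzene ring carries a methoxy group and whose oxygen ring carries a phenyl group, a ketone and a thioether arm. That arm ends in an alkene, C4-C6, and this alkene sits on the cobalt atom Co1. Here is the whole step, from the cobalt hydride alkene complex to the cobalt alkyl complex: `[CoH:1]<-1(<-[C-]#[O+])(<-[P:5](C)(C)C)(<-[C-:2]#[O+])<-[CH2:6]=[CH:4]1CSc1c(-c2ccccc2)c(c2c(cc(OC)cc2)o1)=O>>[Co:1](<-[P:5](C)(C)C)([CH2:6][CH2:4]CSc1oc2cc(OC)ccc2c(c1-c1ccccc1)=O)(<-[C-:2]#[O+])<-[C-]#[O+]`

Before you read it, learn the notation. Arrows in the drawing mark ligand atoms that lend electrons to the metal, and arrows from neighbouring carbons stand for one side-on hold. Now, what sits on the metal? In the starting complex Co1 holds trimethylphosphine and two carbon monoxide ligands. Alongside them you find H1, bonded directly to Co1, and the alkene, where C6 is the terminal methylene and C4 carries the thioether arm. Which atoms move? The step is a hydride shift from cobalt to the inner carbon of a bound alkene. Read the product side and you find the former H1 bonded to C4, and C6 bonded to Co1 as the head of an alkyl chain. What happens at the metal? C4-H1 forms while Co1-H1 and Co1-C4 turn into an agostic contact.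

A neural network potential named OrbMol v2 gave both geometries and energies; OrbMol v2 was fitted to ωB97M-V/def2-TZVPD, and a small network trained at that level on similar steps corrected geometries and energies alike. Now for the questions the drawing leaves open. Which spin state do the electrons take? The complex was computed as a singlet throughout. How many ways of placing the ligands around Co1 enter the story? One arrangement of the ligands was computed. Where does the phosphorus atom P5 stand? On Co1, P5 starts beside H1, and at the end it still stands beside H1. And the rest of the molecule, with its ketone and thioether? No other reactive group of the molecule was tried. How does the alkene lie against the metal hydride? The alkene starts turned across the bond from Co1 to H1 and has not fully lined up at the transition state.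

With those answers in hand, follow the hydrogen. Co1-H1 goes from 1.47 Å at the start to 1.49 Å at the transition state and to 1.73 Å at the end. What does the forming bond do? C4-H1 is 1.64 Å at the saddle point and 1.17 Å at the end. And the metal's hold on C4? Co1-C4 moves from 2.06 Å at the start to 2.09 Å at the saddle and to 2.21 Å at the end. Then look at the alkene itself. C4-C6 stands at 1.41 Å in the transition state, against 1.40 Å at the start and 1.50 Å at the end. What about its terminal carbon? At the transition state Co1-C6 is 2.03 Å, at the end 1.95 Å. Which angle frames the passage of the hydrogen? At the saddle point the angle C6-Co1-H1 comes to 86°. Watch C2 as well, the carbon of a carbon monoxide ligand. Co1-C2 runs from 1.81 Å at the start to 1.77 Å at the saddle point and to 1.76 Å at the end. What holds H1 at the end? At the end H1 and C4 are held by Co1 in an agostic contact that is not drawn.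

Now the energies. Numbers mean gas-phase electronic energy, measured from the starting minimum. From there you pay a climb of 11.4 kcal/mol to the saddle point. One starting conformer stands behind the barrier. What waits on the far side? The second minimum sits 2.4 kcal/mol above the first. And the vibrations of H1? The electronic energies contain no zero-point energy, while a hydrogen moves in this step. Which carbon ends on cobalt was set by the drawing and not found by the calculation.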